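`O=[c:8]1[o:9][n:4][c:7](-[c:6]2ccccn2)[o:5]1>>O=[C:8]=[O:9].c1cc[c:6]([N:4]=[C:7]=[O:5])nc1`

`O=[c:8]1[o:9][n:4][c:7](-[c:6]2ccncc2)[o:5]1>>O=[C:8]=[O:9].c1c[c:6]([N:4]=[C:7]=[O:5])ccn1`

Taken from left to right as drawn, the one reaction is a loss of carbon dioxide from a dioxazolone to an isocyanate (the Lossen type) and so is the other.

Both the 2-pyridyl member and the 4-pyridyl member start from a single molecule, a five-membered ring of two carbons, two oxygens and one nitrogen. One ring carbon carries a carbonyl oxygen and the other carries a pyridyl ring. Both members end as two molecules: carbon dioxide, made up of C8, O9 and the carbonyl oxygen, and a pyridyl isocyanate, made up of the pyridyl ring and the chain N4, C7, O5. In both, the one new bond is C6-N4: the pyridyl ring is held by C7 on the left-hand side and by N4 on the right-hand side. Three bonds are gone, C6-C7, N4-O9 and C8-O5. C7-O5 rises to a double bond, and so does O9-C8. The one group that differs is the pyridyl ring, and the difference is the place of its ring nitrogen. The ring sits on C7 on the left-hand side and on N4 on the right-hand side, through C6, an atom whose bonds change. In the 2-pyridyl member the ring nitrogen is bonded directly to C6, next to that atom on each side. In the 4-pyridyl member it stands across the ring from C6 on each side, with two ring carbons between them on either way round.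

A difference of 1.0 kcal/mol or less is too close to call; above that, the lower reaction energy is the more negative or less positive one; both reaction energies are defined alike: the difference between the separate, relaxed molecules of the two sides, with the left-hand side subtracted; the four reaction energies are computed at B3LYP-D3(BJ)/def2-SVP for the gas phase; the structures of reactants and products were optimised once, at B3LYP-D3(BJ)/def2-SVP, and their harmonic frequencies come from that level too; free energy is meant at 298.15 K, with each molecule as an ideal gas at 1 atm; two product molecules have more free motion than the one reactant had, and only the free energy counts that gain of entropy.

Taken in electronic energy, the reaction energy is -47.1 kcal/mol in the 2-pyridyl member's case and -43.3 kcal/mol in the 4-pyridyl member's; the two differ by 3.8 kcal/mol, with the 2-pyridyl member the lower.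

In free energy, -60.8 kcal/mol is computed as the reaction energy of the 2-pyridyl member, -57.3 kcal/mol as that of the 4-pyridyl member; the 2-pyridyl member's reaction energy is the lower of the two, by 3.5 kcal/mol.

The 4-pyridyl member's reaction energy less the 2-pyridyl member's equals the energy of an exchange on paper, in which the 4-pyridyl member's reaction runs forwards and the 2-pyridyl member's backwards.

The step from electronic energy to free energy changes the reaction energy of the 2-pyridyl member by -13.7 kcal/mol and that of the 4-pyridyl member by -14.0 kcal/mol; the difference was +3.8 kcal/mol and becomes +3.5 kcal/mol: a change of 0.3 kcal/mol.

Within the class (269 counted pairs from 190 reactions), the median shift of a reaction energy is 14.1 kcal/mol in size, the median change of a difference 0.3 kcal/mol; eight in ten differences change by 0.6 kcal/mol or less; a lower member can be named in electronic energy in 104 pairs: in free energy the same member is lower in 93, the other in none, and the call is too close in 11; that count includes this pair.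

If the pair is a new one of this class, the difference in free energy can be put equal to the one in electronic energy, a rule that is off by 0.6 kcal/mol or less eight times out of ten; the lower member stays the lower in 93 of 104 pairs that can be ranked; single reaction energies are shifted at least twice as much, 14.1 kcal/mol against 0.3 kcal/mol in the median; whether the harmonic treatment is right in itself, these counts do not say.

In this pair the difference changes by 0.3 kcal/mol, within the rule's 0.6 kcal/mol; the ranking is the same both times: the 2-pyridyl member lies lower in electronic energy and in free energy.

How often such an estimate holds was counted on some computed cases of the class; for further cases it may hold less often.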